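What is each molecule in the step below, and which bonds between labelled atoms are gone or new on the product side? The step as drawn is `C[C:5]1=[CH:9][C@@H:1]2[O:6][C:10](=O)[C@H:4]1[C:2](C)=[C:3]2C>>C[c:5]1[cH:9][cH:1][c:3](C)[c:2](C)[cH:4]1.O=[C:10]=[O:6]`. As drawn, from left to right, this step is a retro-Diels-Alder loss of carbon dioxide from the bicyclic adduct of a 2-pyrone and an alkyne.

Methyl groups sit on C2, C3 and C5, and each of these carbons is doubly bonded in the reactant: C2 to C3, and C5 to C9. C9 carries a hydrogen. C1 and C4, each with one hydrogen, are the two ring-junction carbons of the bicycle, and three bridges join them: C9 and C5, C3 and C2, O6 and C10. Each pair of bridges closes a six-membered ring. C1 bears the ring oxygen O6, and C4 bears the carbonyl carbon C10; O6, C10 and the carbonyl oxygen make up an ester group. Two molecules stand on the product side. One is a benzene ring built from C1, C9, C5, C4, C2 and C3, carrying the three methyl groups; the other is carbon dioxide, made of C10, O6 and the former carbonyl oxygen. Two bonds break: C4-C10 and C1-O6. No new bond joins atoms that were unbonded in the reactant. O6-C10 rises to a double bond.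

The two levels differ in how the energy is computed, not in the structures: the geometries are those of B3LYP-D3(BJ)/def2-SVP; reaction energies are differences between the separate, relaxed molecules of the two sides; the energies are electronic, in the gas phase. This step's reaction energy is -42.5 kcal/mol at B3LYP-D3(BJ)/def2-SVP and -47.6 kcal/mol at B3LYP-D3(BJ)/def2-TZVP; that is a shift of -5.1 kcal/mol. Within the class, over 367 counted steps, shifts run from -6.1 kcal/mol to -4.8 kcal/mol in eight cases of ten, with a median of -5.2 kcal/mol; among those counted, this step lies inside that span. Given a further step of the class, take 5.2 kcal/mol off the value at B3LYP-D3(BJ)/def2-SVP, and the result estimates that step's reaction energy at B3LYP-D3(BJ)/def2-TZVP, with a margin of 0.9 kcal/mol, as far as that span reaches from the median; the margin is on the shift between the two levels alone, not on how accurate either level is. Applied to this step, the rule turns -42.5 kcal/mol into -47.7 kcal/mol (less 5.2 kcal/mol); the value computed at B3LYP-D3(BJ)/def2-TZVP is -47.6 kcal/mol; the difference, 0.1 kcal/mol, is inside the margin. This step's reaction energy is better taken from ωB97M-V/def2-TZVP, which on the same geometries gives -39.2 kcal/mol.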